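Which bonds have to be made and broken, and between which labelled atoms, in `C/[N:2]=[CH:5]/[CH-:1][N+:3]#[C:8]c1ccc(Br)cc1>>C[n:2]1[cH:5][cH:1][n:3][c:8]1-c1ccc(Br)cc1`? The step drawn here, read from left to right, is a ring closure of a C-imidoyl nitrile ylide to an imidazole. C8-N2 is the one bond that forms, and no bond breaks. The reactant is an open chain that runs from the methyl group on N2 through C5 and C1 to N3 and C8. N2 is joined to C5 by a double bond, and C5 and C1 each carry one hydrogen. C1 carries the formal negative charge and N3 the formal positive charge. N3 is triple-bonded to C8, and C8 bears a para-bromophenyl group. The new bond joins the two ends of that chain and gives a five-membered ring of N2, C5, C1, N3 and C8, in which neither formal charge remains. With the product ring drawn with localised double bonds, C5-N2 drops to a single bond, C1-C5 rises to a double bond, and C8-N3 is double where the reactant has it triple. The geometries are those optimised in the gas phase, and a solvent model enters by single-point energies on them; all barriers rest on electronic energies from B3LYP-D3(BJ)/def2-SVP; as its zero a barrier has the reactant at its lowest located minimum. This step has a barrier of 2.0 kcal/mol in the gas phase and one of 2.8 kcal/mol in a conductor-like polarizable continuum model of acetonitrile, a shift of +0.8 kcal/mol with the change of medium. With 64 steps of this class counted, a median shift of +0.9 kcal/mol is found, and a span of +0.4 kcal/mol to +1.3 kcal/mol for eight of ten; this step belongs to those counted and lies within that span. When a further step of the class is taken up, add 0.9 kcal/mol to the value in the gas phase, and the result estimates that step's barrier in the conductor-like model of acetonitrile; the margin on that is 0.5 kcal/mol (so far does the span reach from its median); the margin is as wide as the shift scatters in the class and says nothing of a model's accuracy; with 0.5 kcal/mol of margin on 0.9 kcal/mol, eight cases of ten share the sign of the shift, while its size runs from +0.4 kcal/mol to +1.3 kcal/mol. Carried out on this step, the rule gives 2.0 kcal/mol plus 0.9 kcal/mol, that is 2.9 kcal/mol, beside 2.8 kcal/mol computed in the conductor-like model of acetonitrile, so that 0.1 kcal/mol lies between the two, inside the margin; the barrier in the gas phase, left as it is, lies 0.8 kcal/mol from the value computed in the conductor-like model of acetonitrile.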